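Look at what is on the board: `CC(=O)[N-:8][N+:1](C)=[CH2:9]` and `c1csc([C:3]#[CH:5])c1`. Start with the nitrogen end of the left-hand molecule. N8 carries the acetyl group and a formal negative charge, and it is bonded to N1. N1 carries a methyl group and a formal positive charge, and it is double-bonded to C9, a methylene end. Now the other molecule. C3 and C5 share a triple bond, C3 carries the thienyl ring, and C5 carries a hydrogen.

What can the two do? The two ends, C9 and N8, each have to meet one carbon of the triple bond, and there are two ways to pair them. On the substituted carbon at carbon path, C9-C3 forms and N8-C5 forms, and you arrive at `CC(=O)[N:8]1[CH:5]=[C:3](c2cccs2)[CH2:9][N:1]1C`. On the substituted carbon at nitrogen path, C9-C5 forms and N8-C3 forms, and you arrive at `CC(=O)[N:8]1[C:3](c2cccs2)=[CH:5][CH2:9][N:1]1C`. In both, the double bond C9-N1 drops to a single bond, and the triple bond between C3 and C5 becomes a double bond. Each product holds a five-membered ring.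

Which pairing should you expect from the structures alone? The forecaster reasoned that C9 would be the electrophilic end and N8 the nucleophilic end. It reasoned that the thienyl ring would make C5 the carbon best able to accept a bond. The forecaster expected that C9-C5 would be the further developed bond at the transition state, with only a hydrogen on C5. The forecaster thought that the charge left on C3 would be stabilised by the thienyl ring, and that N8 would then close onto that carbon. The forecaster argued that the substituted carbon at carbon path would misplace the ring for this uneven bond formation. The forecaster expected that the substituted carbon at nitrogen path would have the lower barrier.

Energies are given in electronic energy at ωB97M-V/def2-TZVP//B3LYP-D3(BJ)/def2-SVP in the gas phase, unless something else is named, and a barrier is counted from the separated molecules. On the two barriers, the blind forecast that the substituted carbon at nitrogen path would have the lower barrier does not hold: the barrier in electronic energy above the separated molecules at ωB97M-V/def2-TZVP//B3LYP-D3(BJ)/def2-SVP in the gas phase on the substituted carbon at carbon path, 13.0 kcal/mol, and that on the substituted carbon at nitrogen path, 12.4 kcal/mol, are about the same.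

What does each transition state look like? By bond order is meant the Wiberg bond order in the IAO basis, by charge the IAO charge, at B3LYP-D3(BJ)/def2-SVP. C9-C3 has covered 24% of the way to its product bond order at the transition state of the substituted carbon at carbon path, and N8-C5 has covered 25% of the way to its product bond order. Turn to the other pairing. C9-C5 has covered 33% of the way to its product bond order at the transition state of the substituted carbon at nitrogen path, and N8-C3 has covered 13% of the way to its product bond order.

Where does that leave the two barriers? The barrier in electronic energy above the separated molecules at ωB97M-V/def2-TZVP//B3LYP-D3(BJ)/def2-SVP in the gas phase of the substituted carbon at nitrogen path and that of the substituted carbon at carbon path lie 0.6 kcal/mol apart, which counts as about the same. The substituted carbon at nitrogen path and the substituted carbon at carbon path lie too close to name a winner.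

What differs between the transition states, then? Begin with the bonds. At the transition state of the substituted carbon at carbon path, N8-C5 and C9-C3 are about equally far along, while at the transition state of the substituted carbon at nitrogen path, N8-C3 is less advanced than C9-C5. And the position along the reaction? The transition state is early in both paths.

Next come the charges, atom by atom. At the methylene end, the charge on C9 at the transition state of the substituted carbon at carbon path, -0.16 e, and that at the transition state of the substituted carbon at nitrogen path, -0.15 e, are about the same. At the nitrogen with the acetyl group, the charge on N8 at the transition state of the substituted carbon at nitrogen path, -0.35 e, is more negative than that at the transition state of the substituted carbon at carbon path, -0.30 e. What about the two carbons of the triple bond? For the ring-bearing carbon you find a charge of -0.11 e on C3 at the transition state of the substituted carbon at carbon path, next to a charge of 0.00 e on C3 at the transition state of the substituted carbon at nitrogen path. For the carbon with the hydrogen you find a charge of -0.16 e on C5 at the transition state of the substituted carbon at carbon path, next to a charge of -0.23 e on C5 at the transition state of the substituted carbon at nitrogen path.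

How do the two products compare? The reaction energy in electronic energy between the separate, relaxed molecules of the two sides at ωB97M-V/def2-TZVP//B3LYP-D3(BJ)/def2-SVP in the gas phase on the substituted carbon at nitrogen path, -61.3 kcal/mol, is higher than that on the substituted carbon at carbon path, -64.6 kcal/mol.

How far does the gap between the barriers hang on the level? The barrier in electronic energy above the separated molecules at B3LYP-D3(BJ)/def2-SVP in the gas phase on the substituted carbon at nitrogen path, 5.5 kcal/mol, is lower than that on the substituted carbon at carbon path, 7.5 kcal/mol.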